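Let us start with what the board shows: `CC(C)(C)c1ccc(-[c:7]2[n:4][s:6][c:5](=O)[o:3]2)cc1` and `CCOC(=O)c1ccc(-[c:7]2[n:4][s:6][c:5](=O)[o:3]2)cc1`. Each has the same five-membered ring, built from C7, N4, S6, C5 and O3. C5 carries an exocyclic oxygen as a carbonyl group, and C7 carries a phenyl ring. N4 and S6 carry no group at all. The two structures part ways at the para carbon of that phenyl ring, which holds a tert-butyl group in one and an ethoxycarbonyl group in the other. That position is on no reacting atom and next to none. The changed group is joined to the five-membered ring through the phenyl ring and C7.

For the tert-butyl member we write the step as `CC(C)(C)c1ccc(-[c:7]2[n:4][s:6][c:5](=O)[o:3]2)cc1>>CC(C)(C)c1ccc([C:7]#[N+:4][S-:6])cc1.O=[C:5]=[O:3]`. Two bonds break: C7-O3 and S6-C5. C5 and O3 leave with the exocyclic oxygen as carbon dioxide, `O=C=O`. C7, N4 and S6 stay on the aryl ring as the chain in `CC(C)(C)c1ccc(C#[N+][S-])cc1` and `CCOC(=O)c1ccc(C#[N+][S-])cc1`.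

What should such a remote change do? The forecaster reasoned that positive character should build on the C7 to N4 fragment as C7-O3 breaks. It reasoned that a para tert-butyl group should stabilise that character slightly. A para ester should do the opposite, by a small amount. The forecaster judged that both effects should be weak. The forecaster reasoned that the cost of breaking bonds in the shared ring should outweigh them. It concluded that the two barriers should lie very close together, with the tert-butyl member slightly lower.

Barriers are counted from the reactant at its lowest located minimum; unless something else is named they are given in electronic energy, in the gas phase, at ωB97M-V/def2-TZVP//B3LYP-D3(BJ)/def2-SVP. The blind forecast that the two barriers would come out about the same does not hold: the barrier in electronic energy above the reactant at its lowest located minimum at ωB97M-V/def2-TZVP//B3LYP-D3(BJ)/def2-SVP in the gas phase for the tert-butyl member, 41.0 kcal/mol, is lower than that for the ethoxycarbonyl member, 42.2 kcal/mol. As for the spacing, the blind forecast of 0.4 kcal/mol for the gap between the two barriers in electronic energy above the reactant at its lowest located minimum at ωB97M-V/def2-TZVP//B3LYP-D3(BJ)/def2-SVP in the gas phase came out 0.8 kcal/mol too small.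

We write the difference on the board, reading across the pair: the barrier in electronic energy above the reactant at its lowest located minimum at ωB97M-V/def2-TZVP//B3LYP-D3(BJ)/def2-SVP in the gas phase of the ethoxycarbonyl member lies 1.2 kcal/mol above that of the tert-butyl member.

Now we put the two transition states side by side and take the bonds in turn. The changed group reaches the five-membered ring at C7. The bond to ask about is therefore C7-O3, and then S6-C5. Bond orders are Wiberg bond orders in the IAO basis, at B3LYP-D3(BJ)/def2-SVP. Across the two saddle points, the two members are about the same in the C7-O3 distance, the S6-C5 distance, the share of its change in bond order that C7-O3 has made and the share of its change in bond order that S6-C5 has made, all at the transition state.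

Within each member we now set the two breaking bonds against each other. At the transition state of the tert-butyl member, S6-C5 is less advanced than C7-O3. At the transition state of the ethoxycarbonyl member, S6-C5 is less advanced than C7-O3.

Where do the saddle points stand along the path? The transition state is late in both members.

And where does the step end? The reaction energy in electronic energy between the separate, relaxed molecules of the two sides at ωB97M-V/def2-TZVP//B3LYP-D3(BJ)/def2-SVP in the gas phase for the tert-butyl member, 21.7 kcal/mol, and that for the ethoxycarbonyl member, 22.0 kcal/mol, are about the same.

We close with the two barriers once more, from the method that supplied the geometries: the barrier in electronic energy above the reactant at its lowest located minimum at B3LYP-D3(BJ)/def2-SVP in the gas phase for the tert-butyl member, 33.5 kcal/mol, and that for the ethoxycarbonyl member, 34.2 kcal/mol, are about the same.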